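The forecaster could see two drawn structures and the bonds that change. It could see no number of the calculation. The step is drawn as `C/[N:1]=[N+:2](\C)[N-:6]C(=O)C(F)(F)F.FC(F)[C:9]#[CH:4]>>C[N:1]1[N:2](C)[N:6](C(=O)C(F)(F)F)[C:9](C(F)F)=[CH:4]1`. The step drawn here, read from left to right, is a 1,3-dipolar cycloaddition of an azimine to an alkyne. In the drawing, N1 and N2 each bear a methyl group. N2 carries the formal positive charge, N6 carries the formal negative charge, and N6 also bears the trifluoroacetyl group. C9 of the alkyne bears the difluoromethyl group, and C4 is the terminal carbon with its one hydrogen. N1-C4 and N6-C9 form, which closes a five-membered ring of N1, N2, N6, C9 and C4.

The forecaster thought N1 the stronger nucleophilic end because it would be free of conjugation with the acyl group. N6 should share its lone pair with the carbonyl. C4 should be the better acceptor carbon of the alkyne. The forecaster expected N1-C4 to be the shorter forming bond at the transition state and N6-C9 the longer one. Distortion should cost the azimine little, since its central nitrogen should bend readily. The forecaster reasoned that the alkyne should accept attack at C4, but that the trifluoroacetyl group should damp N6 and that the alkyne should have to bend at both ends. From this balance the forecaster inferred a figure for the barrier above the complex. The forecaster reasoned that exchanging pi bonds for sigma bonds should release much energy, so the transition state should be early.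

The path has a single stage. The optimised structure has N1-C4 at 2.08 Å at the transition state. The forecast of 2.15 Å for N1-C4 came out 0.07 Å too long, which counts as a hit. Across the ring stands N6-C9 at 2.22 Å. The forecast of 2.40 Å for N6-C9 came out 0.18 Å too long. In the ring of the product stand N1-C4 at 1.41 Å at the product end of the path and N6-C9 at 1.43 Å.

The next question is how far the electrons have moved. By bond order is meant the Wiberg bond order in the IAO basis, by charge the IAO charge, at B3LYP-D3(BJ)/def2-SVP. The saddle point carries N1-C4 with a bond order of 0.37 at the transition state and N6-C9 with a bond order of 0.27. Among the bonds already present stand N1-N2 with a bond order of 1.34, N2-N6 with a bond order of 1.24 and C4-C9 with a bond order of 2.48. N1-C4 has covered 33% of the way to its product bond order, and N6-C9 has covered 26% of the way to its product bond order. On average the two forming bonds stand at 30% of their change in bond order. As to the place of the saddle point along the path, the blind forecast that the transition state would be early holds: the transition state is early.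

The charges on the reacting ends come next. The nitrogen ends start with -0.24 e on N1 at the reactant end of the path and -0.33 e on N6. Then come -0.18 e on N1 at the transition state and -0.25 e on N6. The alkyne carbons start with -0.17 e on C4 at the reactant end of the path and -0.06 e on C9. Then come -0.17 e on C4 at the transition state and -0.05 e on C9.

Energies remain. Unless something else is named, an energy here is an electronic energy at ωB97M-V/def2-TZVP on geometries from B3LYP-D3(BJ)/def2-SVP in the gas phase, and a barrier is counted from the complex of the two partners. The whole step comes out with a -58.9 kcal/mol reaction energy in electronic energy between the minima at the two ends of the path at ωB97M-V/def2-TZVP//B3LYP-D3(BJ)/def2-SVP in the gas phase. The climb to the saddle point is, in the calculation, a 15.5 kcal/mol barrier in electronic energy above the complex of the two partners at ωB97M-V/def2-TZVP//B3LYP-D3(BJ)/def2-SVP in the gas phase. The blind forecast of 14.0 kcal/mol for the barrier in electronic energy above the complex of the two partners at ωB97M-V/def2-TZVP//B3LYP-D3(BJ)/def2-SVP in the gas phase came out 1.5 kcal/mol too low, which counts as a hit.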